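In `[CH:8]#[N+:9][NH-:5].C[C:7]#[C:6]C1OCCO1>>C[c:7]1[cH:8][n:9][nH:5][c:6]1C1OCCO1`, two bonds have to be made, C8-C7 and N5-C6, and none has to break completely. In `[CH:8]#[N+:9][NH-:5]`, C8 is triple-bonded to N9, which carries the formal positive charge, and N9 is joined to N5, which carries the formal negative charge and a hydrogen. In `C[C:7]#[C:6]C1OCCO1`, C7 and C6 share a triple bond; C7 bears a methyl group, and C6 bears a five-membered ring with two oxygen atoms. In `C[c:7]1[cH:8][n:9][nH:5][c:6]1C1OCCO1`, C7, C8, N9, N5 and C6 stand in one five-membered ring. The triple bonds C8-N9 and C7-C6 of the reactants now stand in that ring. The step drawn here, read from left to right, is a 1,3-dipolar cycloaddition of a nitrile imine to an alkyne.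

At the saddle point, the reacting atoms form a ring of five atoms. That saddle point and the minima on both sides were optimised at B3LYP-D3(BJ)/def2-SVP; every other level below is a single point on those structures. How high is the barrier, and how far does its number differ from level to level? What follows is electronic energy at B3LYP-D3(BJ)/def2-SVP in the gas phase, with each barrier counted from the complex of the two partners, wherever nothing else is named. On the optimised structures, the step has a barrier that comes to 15.4 kcal/mol above the complex of the two partners, in electronic energy at B3LYP-D3(BJ)/def2-SVP in the gas phase. The same path carries a reaction energy that comes to -100.7 kcal/mol between the minima at the two ends of the path, in electronic energy at B3LYP-D3(BJ)/def2-SVP in the gas phase.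

What does B3LYP/6-31G(d) make of those structures? On those geometries, the calculation yields a barrier that comes to 15.2 kcal/mol above the complex of the two partners, in electronic energy at B3LYP/6-31G(d)//B3LYP-D3(BJ)/def2-SVP in the gas phase. Beside this barrier stands a reaction energy that comes to -99.5 kcal/mol between the minima at the two ends of the path, in electronic energy at B3LYP/6-31G(d)//B3LYP-D3(BJ)/def2-SVP in the gas phase. Going from B3LYP-D3(BJ)/def2-SVP to B3LYP/6-31G(d)//B3LYP-D3(BJ)/def2-SVP, in electronic energy in the gas phase, moves the barrier, counted from the complex of the two partners, by 0.2 kcal/mol: the two values count as about the same.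

The next two levels are M06-2X/6-311+G(d,p) and M06-2X/def2-TZVP, taken in that order. For the first of them, the calculation has a barrier that comes to 15.2 kcal/mol above the complex of the two partners, in electronic energy at M06-2X/6-311+G(d,p)//B3LYP-D3(BJ)/def2-SVP in the gas phase. Beside this barrier stands a reaction energy that comes to -103.1 kcal/mol between the minima at the two ends of the path, in electronic energy at M06-2X/6-311+G(d,p)//B3LYP-D3(BJ)/def2-SVP in the gas phase. Going from B3LYP-D3(BJ)/def2-SVP to M06-2X/6-311+G(d,p)//B3LYP-D3(BJ)/def2-SVP, in electronic energy in the gas phase, moves the barrier, counted from the complex of the two partners, by 0.2 kcal/mol: the two values count as about the same. For the second, the step has a barrier that comes to 16.3 kcal/mol above the complex of the two partners, in electronic energy at M06-2X/def2-TZVP//B3LYP-D3(BJ)/def2-SVP in the gas phase. With it comes a reaction energy that comes to -101.5 kcal/mol between the minima at the two ends of the path, in electronic energy at M06-2X/def2-TZVP//B3LYP-D3(BJ)/def2-SVP in the gas phase. Going from B3LYP-D3(BJ)/def2-SVP to M06-2X/def2-TZVP//B3LYP-D3(BJ)/def2-SVP, in electronic energy in the gas phase, moves the barrier, counted from the complex of the two partners, by 0.9 kcal/mol: the two values count as about the same.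

Two levels remain, PBE0-D3(BJ)/def2-TZVP and ωB97X-D/def2-SVP. What do they give for the same saddle point? The former yields a barrier that comes to 14.0 kcal/mol above the complex of the two partners, in electronic energy at PBE0-D3(BJ)/def2-TZVP//B3LYP-D3(BJ)/def2-SVP in the gas phase. Its companion value is a reaction energy that comes to -106.9 kcal/mol between the minima at the two ends of the path, in electronic energy at PBE0-D3(BJ)/def2-TZVP//B3LYP-D3(BJ)/def2-SVP in the gas phase. Going from B3LYP-D3(BJ)/def2-SVP to PBE0-D3(BJ)/def2-TZVP//B3LYP-D3(BJ)/def2-SVP, in electronic energy in the gas phase, lowers the barrier, counted from the complex of the two partners, by 1.4 kcal/mol. The latter yields a barrier that comes to 17.1 kcal/mol above the complex of the two partners, in electronic energy at ωB97X-D/def2-SVP//B3LYP-D3(BJ)/def2-SVP in the gas phase. Its companion value is a reaction energy that comes to -110.6 kcal/mol between the minima at the two ends of the path, in electronic energy at ωB97X-D/def2-SVP//B3LYP-D3(BJ)/def2-SVP in the gas phase. Going from B3LYP-D3(BJ)/def2-SVP to ωB97X-D/def2-SVP//B3LYP-D3(BJ)/def2-SVP, in electronic energy in the gas phase, raises the barrier, counted from the complex of the two partners, by 1.7 kcal/mol.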